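Read the groups on the reacting atoms off the drawing: `C[C@@H](c1ccc(Cl)cc1)N1Cc2cncn2[C@H]([CH2:3][C@H:1](c2ccccc2)[O:5][C:8](C)=[O:2])S1(=O)=O>>C[C:8]([OH:2])=[O:5].C[C@@H](c1ccc(Cl)cc1)N1Cc2cncn2[C@H](/[CH:3]=[CH:1]\c2ccccc2)S1(=O)=O`. C1 carries a phenyl group and the acetate oxygen O5. C8 is the acetate carbon, and it bears a methyl group, O5 and the carbonyl oxygen O2. C3 is the methylene carbon next to C1, and it carries H3. The other neighbour of C3 is a ring carbon bonded to the sulfonyl sulfur and to a ring nitrogen.

Read left to right, the step is a loss of acetic acid from an acetate.

Which bonds have to change? O2-H3 forms, while O5-C1 and C3-H3 break. C1-C3 rises to a double bond, C8-O5 becomes double, and C8-O2 becomes single.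

What should these groups do to the barrier? The forecaster reasoned that the O5-C1 bond would stretch well ahead of the hydrogen transfer. It reasoned that C1 would carry cationic character and that the phenyl group would stabilise it and lower the barrier. The forecaster thought that the sulfonyl group would help the removal of H3 and hinder charge near C1, and that the two effects would roughly cancel. The forecaster expected the cis alkene to raise the barrier by a small amount. It reasoned that the free energy barrier should lie close to the enthalpy barrier.

Where should H3 sit? The forecaster expected it slightly closer to C3 than to O2. It reasoned that O2 would be a good base and that the two distances would be similar.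

What does the transition state look like? The optimised structure shows O2-H3 measuring 1.28 Å and O5-C1 at 1.98 Å and C3-H3 at 1.34 Å in the transition state. The guess of 1.33 Å for O2-H3 proved 0.05 Å too long. For the carbon side of the transfer, the guess of 1.29 Å for C3-H3 turned out 0.05 Å too short. Beside these distances stand an O5-C1 distance of 1.44 Å at the start of the path and a C3-H3 distance of 1.09 Å at the path's start. On the other side of the step comes an O2-H3 distance of 0.97 Å at the end of the path.

And the bonds themselves? The Wiberg bond orders were taken from GFN2-xTB. Around H3 the calculation finds O2-H3 with a bond order of 0.37 at the saddle and C3-H3 with a bond order of 0.44. The acetate unit shows C8-O2 with a bond order of 1.41 and C8-O5 with a bond order of 1.48. The bonds at C1 show O5-C1 with a bond order of 0.35 and C1-C3 with a bond order of 1.35.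

How high is the step, and where does it end? Values are gas-phase free energy (298 K, 1 atm, Grimme's treatment of low modes), counted from the minimum on the reactant side. Both geometries and energies rest on OrbMol v2 (a neural network potential). The potential stands in for ωB97M-V/def2-TZVPD. The electronic energies were corrected by a small network taught on like steps at the potential's target DFT level. The climb comes out as a barrier of 47.3 kcal/mol. The blind forecast of 41.0 kcal/mol for the barrier proved 6.3 kcal/mol too low. The step closes with an energy of reaction of 10.4 kcal/mol from start to end of the path, with the products still together as one complex. One starting conformer lies behind the barrier. The correction enters the electronic energy only, and the thermal terms are the potential's own.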